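I begin with the rings. A six-membered carbon ring is fused to a six-membered ring that holds a pair of nitrogens and amino groups, and a five-membered ring with methyl groups hangs from the carbon ring through its own nitrogen: `Cc1ccc(C)n1-c1cc2c(N)nc(N)n[c:6]2[c:3](-[n:2]2[c:5]([CH3:1])cc[c:8]2C)[cH:7]1`, molecule A. A further five-membered ring sits on the same carbon ring, away from the moving bond. Next I take an indole core, a five-membered ring fused to a six-membered one, which carries a five-membered ring with adjacent nitrogens, joined through carbon: `Cc1cc(OCCCc2c(C(=O)O)[nH:14][c:10]3c2cc[cH:13][c:17]3-[c:12]2[c:9]([CH3:15])nn(C)[c:11]2[CH3:16])cc(C)c1Cl`, molecule B. The source of the geometries and energies is the neural network potential OrbMol v2. Each drawing starts and ends alike, and no bond forms or breaks. The step, each time, is a turn about the bond that joins two aromatic rings, by way of the flat form. Alike first: in both drawings a five-membered ring meets a six-membered ring at the moving bond. Now the difference. Molecule A turns about N2-C3, a link from nitrogen to carbon, and molecule B turns about C17-C12, a link from carbon to carbon.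

I check the neighbours. Around N2-C3 of molecule A, C6 belongs to a fused ring, C7 bears a hydrogen, C5 bears a methyl group and C8 bears a methyl group. Around C17-C12 of molecule B, C9 bears a methyl group, C11 bears a methyl group, C10 belongs to a fused ring and C13 bears a hydrogen. In molecule B, H14 sits on the nitrogen attached to C10. In molecule A, the ring nitrogen attached to C6 carries no hydrogen.

I follow molecule A first. I picture the ring on N2 swinging while the fused system stays put. In the flat form of molecule A C5 lines up with C7, and C8 with C6. The twist of one ring against the other of molecule A moves from about 75° through 3° in the transition structure to about 75°. On the edge where C5 of molecule A faces C7, the closest contact at the transition state is H1···H7 at 1.81 Å. The scale is gas-phase electronic energy, from the starting minimum. I write down a barrier of 27.7 kcal/mol for molecule A. Each barrier comes from one starting conformer only. The end minus the start of molecule A is 0.0 kcal/mol, too little to call one the lower. The potential stands in for ωB97M-V/def2-TZVPD.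

Now I turn to molecule B. Going through the plane brings C10 of molecule B past C11 and C13 past C9. The angle between the two ring planes of molecule B reads 3° at the saddle point, against about 50° before the turn and about 50° after the turn. On the edge where C10 of molecule B faces C11, the closest contact at the transition state is H14···H16 at 1.79 Å. Where C13 of molecule B passes C9, the nearest approach is H13···H15 at 2.00 Å. The path takes a climb of 9.7 kcal/mol to the saddle point for molecule B and leaves a return barrier of molecule B of 7.9 kcal/mol. The step of molecule B ends 1.8 kcal/mol above its start. Each molecule has a single computed transition state here, and others may exist.

I set the pair side by side. The barrier of molecule A is 18.0 kcal/mol higher than that of molecule B. I also look at the outer parts of each drawing. Molecule B carries an acid group and a carbon chain leading through oxygen to a chlorine-bearing aromatic ring, and molecule A carries its amino groups and its further five-membered ring. These molecules differ in more than the groups next to the axis.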